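The bonds to be made and broken are named by the atom labels of `C=CC[N+:5](=[CH2:1])[O-:8].COC[C:2]#[CH:7]>>C=CC[N:5]1[CH2:1][C:2](COC)=[CH:7][O:8]1`. As drawn, from left to right, this step is a 1,3-dipolar cycloaddition of a nitrone to an alkyne. Two bonds are new on the product side, C1-C2 and O8-C7, and no bond is drawn as broken. The nitrone `C=CC[N+:5](=[CH2:1])[O-:8]` has a formal positive charge on N5 and a formal negative charge on O8; N5 is doubly bonded to the methylene carbon C1 and also bears an allyl group. The alkyne `[CH:7]#[C:2]COC` has its triple bond between C2 and C7: C7 is the terminal carbon and carries one hydrogen, and C2 carries a methoxymethyl group. C1-C2 joins the methylene carbon to the carbon with the methoxymethyl group, and O8-C7 joins the oxygen to the carbon with the hydrogen. The product `C=CC[N:5]1[CH2:1][C:2](COC)=[CH:7][O:8]1` is a neutral molecule with no formal charges. In it, C1-N5 drops to a single bond and C2-C7 drops to a double bond. Its five-membered ring consists of N5, C1, C2, C7 and O8, with nitrogen and oxygen as neighbours. The comparison is of electronic energies in the gas phase; by reaction energy is meant the difference between the separate, relaxed molecules of the two sides; one set of geometries, optimised at B3LYP-D3(BJ)/def2-SVP, serves both levels. This step's reaction energy is -46.2 kcal/mol at B3LYP/def2-SVP and -52.8 kcal/mol at B3LYP-D3(BJ)/def2-SVP; that is a shift of -6.6 kcal/mol. Within the class, over 416 counted steps, shifts run from -8.7 kcal/mol to -5.4 kcal/mol in eight cases of ten, with a median of -6.9 kcal/mol; among those counted, this step lies inside that span. Given a further step of the class, the reaction energy at B3LYP-D3(BJ)/def2-SVP is estimated as the one at B3LYP/def2-SVP less 6.9 kcal/mol, usually to within 1.8 kcal/mol (how far the span above reaches from its median); it is the shift's spread that the margin measures: how near either level comes to the true value is another matter. For this step the rule yields -46.2 kcal/mol less 6.9 kcal/mol, that is -53.1 kcal/mol; the calculation at B3LYP-D3(BJ)/def2-SVP has -52.8 kcal/mol, 0.3 kcal/mol away, inside the margin.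

How often such an estimate holds was counted on some computed cases of the class; for further cases it may hold less often.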